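`CS[C:8](=[S:3])[O:6][C:1](C)(CCOC(C)=O)[CH3:2]>>CS[C:8]([SH:3])=[O:6].CC(=O)OCC[C:1](C)=[CH2:2]`

`CS[C:8](=[S:3])[O:6][C:1](C)(Cc1ccco1)[CH3:2]>>CS[C:8]([SH:3])=[O:6].C[C:1](Cc1ccco1)=[CH2:2]`

The two reactions drawn here belong to one class: read from left to right, each is a Chugaev elimination.

The single change between the two structures lies on the methylene attached to C1: the acetoxymethyl member carries an acetoxymethyl group there, the 2-furyl member a 2-furyl ring. Each reactant is a xanthate of a tertiary alcohol. C8 bears a methylthio group, the thione sulfur S3 and the oxygen O6, and O6 is bonded to C1. Besides that methylene, C1 carries a methyl group and the methyl carbon C2, which holds H2. The same step is drawn for both members. The H2-S3 bond forms, while the H2-C2 and C1-O6 bonds break. C2-C1 rises to a double bond, O6-C8 rises to a double bond, and C8-S3 drops to a single bond. At the transition state the reacting atoms S3, C8, O6, C1, C2 and H2 form a ring of six atoms. The varied group is bonded to none of these atoms; the methylene stands between it and C1. One product, common to both members, has C8 bearing the methylthio group, a thiol sulfur and a carbonyl oxygen. The other is an alkene with C2 as its terminal methylene, and its C1 keeps the methyl group and the methylene with the varied group.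

The numbers compared are electronic energies in the gas phase; two barriers that lie 1.0 kcal/mol or less apart count as too close to call; for either member a barrier is the height above the reactant at its lowest located minimum; the energies at both levels rest on the geometries optimised at B3LYP-D3(BJ)/def2-SVP.

At B3LYP-D3(BJ)/def2-SVP the barrier is 25.8 kcal/mol for the acetoxymethyl member and 29.5 kcal/mol for the 2-furyl member: the two lie 3.7 kcal/mol apart, and the acetoxymethyl member has the lower barrier.

At ωB97M-V/def2-TZVP one finds a barrier of 32.4 kcal/mol for the acetoxymethyl member and of 35.7 kcal/mol for the 2-furyl member; the acetoxymethyl member's is the lower by 3.3 kcal/mol.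

With the change of level the acetoxymethyl member's barrier moves by +6.6 kcal/mol and the 2-furyl member's by +6.2 kcal/mol: the gap (the 2-furyl member's barrier less the acetoxymethyl member's) goes from +3.7 kcal/mol to +3.3 kcal/mol and so moves by 0.4 kcal/mol.

Among 116 counted pairs that 135 reactions of the class form, a gap moves by 0.7 kcal/mol in the median where a barrier moves by 6.0 kcal/mol (sizes alone), and by 1.3 kcal/mol or less in eight pairs of ten; the order that is called at B3LYP-D3(BJ)/def2-SVP, in 84 pairs, stands at ωB97M-V/def2-TZVP in 69, is turned round in none and is too close to call in 15; this pair is among those counted.

As for a further pair of this class, the estimate of the gap at ωB97M-V/def2-TZVP is the gap at B3LYP-D3(BJ)/def2-SVP, to within 1.3 kcal/mol in eight cases of ten; the barriers themselves move at least twice as far: 6.0 kcal/mol in the median against 0.7 kcal/mol; these numbers leave aside how near either level comes to the truth.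

This pair's own move of the gap, 0.4 kcal/mol, lies within the 1.3 kcal/mol that covers eight cases of ten; and the order stands: the lower barrier is the acetoxymethyl member's at B3LYP-D3(BJ)/def2-SVP and at ωB97M-V/def2-TZVP.

How often such an estimate holds was counted on some computed cases of the class; for further cases it may hold less often.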